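Look at the step on the board with me: `C(CN1CCN(CC1)c1ccccc1)n1c(oc2c1ccc[n:3]2)=O.[Cl:8][CH2:1]C(NC)=O>>C(NC)([CH2:1][n+:3]1c2c(ccc1)n(CCN1CCN(CC1)c1ccccc1)c(o2)=O)=O.[Cl-:8]`. The forecaster thought of charge at once on seeing these structures: two neutral partners would become a cation and an anion. It reasoned that the attraction within the pair would have to pay for that separation.

Read the labels before going on. N3 is the ring nitrogen of the substrate, and C1 is the methylene carbon of the chloroacetamide, which carries Cl8. N3-C1 forms and C1-Cl8 breaks. On the product side N3 bears the formal positive charge and Cl8 stands alone as chloride. What happens here is an SN2 attack on an alkyl halide by a pyridine-type nitrogen.

What did the forecaster make of the nucleophile? It judged N3 a poor one. It reasoned that the fused cyclic carbamate would pull electron density from the ring. It also expected the neighbouring ring oxygen to shield the lone pair a little. Both effects should push the barrier up.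

And the electrophile? The forecaster expected it to offset part of that penalty. It reasoned that the amide carbonyl beside C1 would activate that carbon, since its acceptor orbital should mix with the antibonding orbital of the carbon-chlorine bond. It also thought the amide hydrogen might lean toward the departing chloride. The forecaster assumed that the two partners would be well bound to each other, and it expected part of that binding to be given up at the saddle point. The forecaster judged that these effects would balance at one figure for the barrier.

What about the two changing bonds? The forecaster reasoned that chloride would have to move clear of C1 before the separated charge was compensated. It concluded that C1-Cl8 would be stretched at the saddle point, and it expected N3-C1 to be fairly developed there.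

Now for the calculation. Structures and energies were computed with a neural network potential, OrbMol v2. One convention comes with it: gas-phase electronic energy is meant, counted from the two partners' complex, unless noted.

How high is the saddle point, then? The step comes out with a barrier of 39.2 kcal/mol. The blind forecast of 26.0 kcal/mol for the barrier ended up 13.2 kcal/mol too low. A single starting conformer underlies the barrier.

What does the saddle point look like? The optimised structure has an angle N3-C1-Cl8 of 173° at the transition state. For the bonds, note that GFN2-xTB yielded the Wiberg bond orders and the charges. The two bonds stand as N3-C1 with a bond order of 0.38 at the saddle point and C1-Cl8 with a bond order of 0.48.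

Take C1-Cl8, the bond that breaks. The computation shows a C1-Cl8 distance of 1.79 Å in the path's first minimum and C1-Cl8 measuring 2.38 Å at the saddle point. The forecast of 2.32 Å for C1-Cl8 proved 0.06 Å too short.

Now N3-C1, the bond that forms. You read N3-C1 measuring 1.47 Å at the path's end and N3-C1 measuring 1.94 Å in the transition structure. The guess of 2.00 Å for N3-C1 proved 0.06 Å too long. The potential was built to copy ωB97M-V with def2-TZVPD.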